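`C[C:4](=[O:3])[O:2][CH2:1][CH2:9]c1ncco1>>C[C:4]([OH:3])=[O:2].c1coc([CH:9]=[CH2:1])n1`

`CCC[CH2:9][CH2:1][O:2][C:4](C)=[O:3]>>CCC[CH:9]=[CH2:1].C[C:4](=[O:2])[OH:3]`

The two reactions drawn here belong to one class: read from left to right, each is an ester pyrolysis (syn elimination of an acid from a carboxylic or carbonic ester).

One thing changes between the two structures: the group on C9, an oxazol-2-yl ring in the oxazol-2-yl member and a straight propyl chain in the propyl member. The rest of the drawing is common to both. Each molecule is an acetate ester: C4 is the carbonyl carbon, O3 its carbonyl oxygen, O2 the ester oxygen, and O2 is tied to the methylene carbon C1, which is bonded to C9. The oxazol-2-yl ring is attached through its carbon between oxygen and nitrogen, and the propyl member is plain pentyl acetate. In both reactions the carbonyl oxygen O3 picks up H9 from C9: H9-O3 forms, H9-C9 breaks and C1-O2 breaks. C9-C1 rises to a double bond, O2-C4 rises to a double bond and C4-O3 drops to a single bond. The six atoms H9, O3, C4, O2, C1 and C9 make up the ring of the transition state. The changed group therefore sits directly on a reacting atom, the carbon that gives up H9. Both reactions release acetic acid. The alkene partner is a vinyl oxazole in the oxazol-2-yl member and a pentene with its double bond at the chain end in the propyl member.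

No structure is optimised anew for the other kind of energy: geometries and harmonic frequencies are those of B3LYP-D3(BJ)/def2-SVP; gaps of 1.0 kcal/mol or less are left uncalled; the level B3LYP-D3(BJ)/def2-SVP and the gas phase apply to every barrier here; the two barriers have the same kind of zero: the reactant at its lowest located minimum; the zero-point-corrected energy is the electronic energy plus the zero-point energy of the harmonic vibrations.

In electronic energy one finds a barrier of 42.9 kcal/mol for the oxazol-2-yl member and of 48.7 kcal/mol for the propyl member; between the two lies a gap of 5.8 kcal/mol, the oxazol-2-yl member being the lower.

In the zero-point-corrected energy the barrier is 38.6 kcal/mol for the oxazol-2-yl member and 43.6 kcal/mol for the propyl member: the oxazol-2-yl member has the lower barrier, by 5.0 kcal/mol.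

The barriers move by -4.3 kcal/mol for the oxazol-2-yl member and by -5.1 kcal/mol for the propyl member between electronic energy and the zero-point-corrected energy; the gap between the two, counted as the propyl member's barrier less the oxazol-2-yl member's, changes from +5.8 kcal/mol to +5.0 kcal/mol, by 0.8 kcal/mol.

Among 195 counted pairs that 216 reactions of the class form, the sizes of the moves have these medians: 4.5 kcal/mol for a barrier, 0.2 kcal/mol for a gap; for eight of ten gaps the move is 0.5 kcal/mol or less; 136 of the pairs have a gap that is called in electronic energy: in the zero-point-corrected energy the order is kept in 132 of these, turned round in none and too close to call in 4; this pair is among those counted.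

With a further pair of the class in view, the gap in electronic energy stands for the gap in the zero-point-corrected energy, give or take 0.5 kcal/mol in eight cases of ten; the barriers themselves move at least twice as far: 4.5 kcal/mol in the median against 0.2 kcal/mol; these numbers leave aside how near the harmonic treatment comes to the truth.

Here the gap moves by 0.8 kcal/mol, which is beyond the allowance of 0.5 kcal/mol; the oxazol-2-yl member has the lower barrier in electronic energy and in the zero-point-corrected energy alike: the order holds.

How often such an estimate holds was counted on some computed cases of the class; for further cases it may hold less often.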